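The question: in `C[CH:6](O)[C:2](C)(N)[NH:5][CH:9](C)C>>C[C:9](C)=[NH+:5][C-:2](C)N.C[CH2:6]O`, with C6-H9 to be made and C2-C6 and C9-H9 to be broken, how high is the barrier of this step, and what does that say for a next step of its class? What is called its class here: steps of two public data sets, computed anew, whose bonds form, break and change in order between the same elements and in the same pattern as this one's.

The reactant `C[CH:9](C)[NH:5][C:2](C)(N)[CH:6](C)O` is one open-chain molecule. Its centre is C2, a carbon with four single bonds: to a methyl group, to a primary amino group, to N5 and to C6. Besides C2, C6 bears a methyl group, a hydroxyl group and one hydrogen. N5 is a secondary amine nitrogen with one hydrogen of its own, and it links C2 to C9. C9 bears two methyl groups and the hydrogen H9, which makes it the central carbon of an isopropyl group on N5.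

As drawn, one bond forms and two break. C6-H9 forms, C9-H9 breaks, and H9 passes from C9 to C6. C2-C6 breaks, and the reactant comes apart into two molecules. C6 leaves with its methyl and hydroxyl groups as ethanol, `CCO`, and now bears two hydrogens. The other product, `C[C:9](C)=[NH+:5][C-:2](C)N`, keeps C2, N5 and C9 in one chain. In it C9 has a double bond to N5, N5 bears a formal positive charge and keeps its hydrogen, and C2 has three bonds left, to its methyl group, its amino group and N5, and bears a formal negative charge. C2-N5 is drawn as a single bond on both sides.

Barriers from the minimum at the reactant end of the path, in electronic energy, in the gas phase, on geometries optimised at B3LYP-D3(BJ)/def2-SVP. Between B3LYP/def2-SVP and B3LYP-D3(BJ)/def2-SVP this step's barrier moves by -0.4 kcal/mol: from 70.5 kcal/mol to 70.1 kcal/mol. That move has a median of -0.2 kcal/mol in its class (79 steps computed alike) and runs from -0.6 kcal/mol to +0.7 kcal/mol in eight of ten: this step lies inside that span. The class's median move, -0.2 kcal/mol, is small: what counts on a next step of this class computed alike is the allowance: the barrier at B3LYP/def2-SVP with the median added came within 0.9 kcal/mol of the barrier at B3LYP-D3(BJ)/def2-SVP in eight of ten or more of these steps. This step's own sum, 70.3 kcal/mol, misses its barrier at B3LYP-D3(BJ)/def2-SVP by 0.2 kcal/mol: within the allowance; without the median added the miss is 0.4 kcal/mol; this step is itself among the 79 steps counted. On the same geometries the more reliable ωB97M-V/def2-TZVP gives this step a barrier of 80.7 kcal/mol.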